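`[CH:8]#[N+:9][S-:4].CC[C:2](C1CC1)=[O:5]>>CC[C@:2]1(C2CC2)[S:4][N:9]=[CH:8][O:5]1`

`FC(F)[C:8]#[N+:9][S-:4].CC[C:2](C1CC1)=[O:5]>>CC[C@:2]1(C2CC2)[S:4][N:9]=[C:8](C(F)F)[O:5]1`

Each of the two reactions drawn here, read from left to right, is a 1,3-dipolar cycloaddition of a nitrile sulfide to a carbonyl group.

The ketone is the same in both members: C2 carries an ethyl group and a cyclopropyl group and is double-bonded to O5. The other partner is a nitrile sulfide in both members, a chain of three atoms, C8, N9 and S4, with C8 triple-bonded to N9, a formal plus charge on N9 and a formal minus charge on S4. The bond changes are also the same in both reactions. Two bonds form: C8-O5 and S4-C2. In the drawing no bond is lost outright: O5-C2 drops to a single bond, and C8-N9 is a double bond on the product side. The one change lies on C8. In the hydrogen member C8 bears a hydrogen; in the difluoromethyl member it bears a difluoromethyl group, a carbon with two fluorines and one hydrogen. This group sits directly on a reacting atom, the carbon that takes up O5. Each product holds a five-membered ring. Going round it, the atoms run C2, S4, N9, C8, O5 and back to C2, and C2 keeps its ethyl and cyclopropyl groups. The hydrogen member's product has the hydrogen on C8, the difluoromethyl member's the difluoromethyl group.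

The geometries come from B3LYP-D3(BJ)/def2-SVP for both levels; all barriers here are electronic energies in the gas phase; at 1.0 kcal/mol or less a gap counts as too close to call; the zero of both barriers is the separated molecules.

At M06-2X/def2-TZVP the calculation gives 11.7 kcal/mol for the hydrogen member and 8.7 kcal/mol for the difluoromethyl member; the difluoromethyl member's is the lower by 3.0 kcal/mol.

The hydrogen member comes to a barrier of 9.9 kcal/mol at ωB97M-V/def2-TZVP, the difluoromethyl member to one of 6.4 kcal/mol: the difluoromethyl member has the lower one, by 3.5 kcal/mol.

With the change of level the hydrogen member's barrier moves by -1.8 kcal/mol and the difluoromethyl member's by -2.3 kcal/mol; the gap between the two, counted as the difluoromethyl member's barrier less the hydrogen member's, changes from -3.0 kcal/mol to -3.5 kcal/mol, by 0.5 kcal/mol.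

Across 31 counted pairs of 31 reactions in this class, the same change of level moves a barrier by 1.9 kcal/mol in the median and a pair's gap by 0.4 kcal/mol, sizes without sign; eight of ten gaps move by 0.6 kcal/mol or less; the order that is called at M06-2X/def2-TZVP, in 25 pairs, stands at ωB97M-V/def2-TZVP in 25, is turned round in none and is too close to call in none; this pair is one of those counted.

Turning to a further pair of the class, the gap at ωB97M-V/def2-TZVP is estimated as the gap at M06-2X/def2-TZVP, plus or minus 0.6 kcal/mol in eight cases of ten; a barrier by itself moves by 1.9 kcal/mol in the median, at least twice as far as a gap (0.4 kcal/mol); none of these numbers says how accurate either level is.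

This pair's gap moves by 0.5 kcal/mol, within the 0.6 kcal/mol that eight of ten keep; the pair's order holds: the difluoromethyl member has the lower barrier at M06-2X/def2-TZVP and at ωB97M-V/def2-TZVP.

How often such an estimate holds was counted on some computed cases of the class; for further cases it may hold less often.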